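The forecaster thought of a single ring closure on seeing `FC(F)(F)c1cccc(/[CH:9]=[S+:7]/[O-:2])c1.FC(F)(F)[C:1]#[CH:6]>>FC(F)(F)c1cccc([C@H:9]2[S:7][O:2][CH:6]=[C:1]2C(F)(F)F)c1`.

As drawn, from left to right, this step is a 1,3-dipolar cycloaddition of a sulfine (a thiocarbonyl oxide) to an alkyne.

Partner A is `[O-:2]/[S+:7]=[CH:9]/c1cccc(C(F)(F)F)c1`, which bears O2, S7 and C9, and partner B is `[CH:6]#[C:1]C(F)(F)F`, which bears C1 and C6. C9 carries an aryl ring with a trifluoromethyl group on it, C1 carries a second trifluoromethyl group, and C6 carries the hydrogen of the triple bond. Two bonds form, C9-C1 and O2-C6, and the drawn product holds a five-membered ring of C9, S7, O2, C6 and C1. The triple bond between C1 and C6 appears there as a double bond, the double bond between C9 and S7 appears as a single bond, and the formal charges on S7 and O2 are gone.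

How high should the climb be? The forecaster reasoned that the trifluoromethyl group on C1 would pull electron density from the triple bond. It argued that the aryl ring on C9 would temper the nucleophilicity of the sulfine somewhat. The forecaster judged that an alkyne would be a less reactive partner than an alkene. It concluded that the trifluoromethyl activation and the reactive sulfine would offset this.

Which end should close more readily? C9 was thought to be the softer and more nucleophilic terminus, with the larger frontier-orbital coefficient. The forecaster reasoned that the oxygen end would be harder and would gain less from the polarization of the alkyne. It expected C9-C1 to be more developed than O2-C6 at the transition state, with the carbon-oxygen distance the longer of the two.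

And where should the saddle point sit along the path? The forecaster assumed a fairly exothermic reaction. It pictured both forming bonds short of their final lengths yet clearly engaged. It concluded that the transition state would be central.

Now the calculation, beginning with the climb. Energies are given in electronic energy at M06-2X/def2-TZVP//B3LYP-D3(BJ)/def2-SVP in the gas phase, unless something else is named, and a barrier is counted from the separated molecules. With the saddle point and the minima on both sides kept as optimised at B3LYP-D3(BJ)/def2-SVP, the barrier in electronic energy above the separated molecules in the gas phase comes to 4.5 kcal/mol at B3LYP-D3(BJ)/def2-SVP, 9.2 kcal/mol at M06-2X/6-311+G(d,p), 11.5 kcal/mol at ωB97X-D/6-311+G(d,p), 8.9 kcal/mol at ωB97X-D/def2-SVP and 15.6 kcal/mol at M06-2X/def2-TZVP. The blind forecast of 17.0 kcal/mol for the barrier in electronic energy above the separated molecules at M06-2X/def2-TZVP//B3LYP-D3(BJ)/def2-SVP in the gas phase was 1.4 kcal/mol too high, which counts as a hit.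

What does the whole step release? The calculation has a reaction energy in electronic energy between the separate, relaxed molecules of the two sides at M06-2X/def2-TZVP//B3LYP-D3(BJ)/def2-SVP in the gas phase that comes to -58.8 kcal/mol.

What does it cost to bring the two partners into their shape at the saddle point? The electronic distortion energy of partner A at B3LYP-D3(BJ)/def2-SVP in the gas phase, 8.8 kcal/mol, is smaller than that of partner B, 10.2 kcal/mol. Against that stands an electronic interaction energy of -14.4 kcal/mol between the two distorted partners at the transition state at B3LYP-D3(BJ)/def2-SVP in the gas phase.

Which pair of frontier orbitals stands closer? The gap from the HOMO of partner A to the LUMO of partner B at B3LYP-D3(BJ)/def2-SVP, 6.3 eV, is larger than the gap from the HOMO of partner B to the LUMO of partner A at B3LYP-D3(BJ)/def2-SVP, 5.9 eV.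

Next comes the geometry of the saddle point. The optimised structure has a C9-C1 distance of 2.34 Å at the transition state. The forecast of 2.20 Å for C9-C1 was 0.14 Å too short, which counts as a hit. The second new bond appears in that structure as an O2-C6 distance of 2.03 Å. The forecast of 2.40 Å for O2-C6 was 0.37 Å too long. The relaxed ring closes with a C9-C1 distance of 1.52 Å at the product end of the path and an O2-C6 distance of 1.34 Å.

What motion carries the system across? The saddle point has a single imaginary frequency of 412i cm-1. Of the stretching of the two forming bonds in the imaginary mode, C9-C1 makes up 42%, and of the stretching of the two forming bonds in the imaginary mode, O2-C6 makes up 58%.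

Does the path pause on the way? Along the path the bonds change in one stage.

How far have the bonds come at the saddle point? By bond order is meant the Wiberg bond order in the IAO basis, by charge the IAO charge, at B3LYP-D3(BJ)/def2-SVP. The bond order of C9-C1 at the transition state, 0.27, is smaller than that of O2-C6, 0.35. Beside these stand a bond order of 1.33 for C9-S7 at the transition state, a bond order of 2.47 for C1-C6 and a bond order of 1.14 for O2-S7. C9-C1 has covered 27% of the way to its product bond order, and O2-C6 has covered 30% of the way to its product bond order. The guess that C9-C1 would be the more developed bond, with the carbon-oxygen distance the longer, does not hold. On average the two forming bonds stand at 28% of their change in bond order. The blind forecast that the transition state would be central does not hold: the saddle point is early.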